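Bonds at stake in `C=[C:8]([N:3]=[CH2:1])[NH:2][C:9](=C)C>>C=[C:8]([N+:3](=[CH2:1])[C:9](=C)C)[NH-:2]`: C9-N3 has to be made, N2-C9 has to be broken. By its class are meant the steps of two public data sets, computed anew, that share its pattern of bonds formed, broken and changed in order between the same elements. Note to self, start with the reactant, `[CH2:1]=[N:3][C:8](=C)[NH:2][C:9](=C)C`: an open chain, uncharged, no ring anywhere. C8 is the hub. It carries a methylene end through a double bond, plus two nitrogens, N2 and N3, each through a single bond as drawn. N3 holds no hydrogen and has a double bond out to C1, an unsubstituted methylene end; that arm is an imine. N2 holds one hydrogen and is the link from C8 over to C9. C9 has no hydrogen on it: it carries a double bond to its own methylene end and a methyl group, the head of an isopropenyl group. N2 and N3 are both neighbours of C8, so the isopropenyl group has to change nitrogen across that one carbon. Worth keeping straight: the bond made and the bond broken are both carbon-nitrogen bonds, and C9 is the carbon in each of them. No hydrogen changes atom, and the methyl group and the methylene ends at C8 and C9 stand as drawn on both sides of the arrow. New in the product, `C=[C:9](C)[N+:3](=[CH2:1])[C:8](=C)[NH-:2]`, is C9-N3: N3 now bears three carbons, C1, C8 and C9, and a formal positive charge, while N2, left on C8 alone, bears its hydrogen and a formal negative charge. Still no ring, and still neutral overall. Geometries from B3LYP-D3(BJ)/def2-SVP; on them electronic energies in the gas phase, barriers from the minimum at the reactant end of the path. At B3LYP/def2-SVP this step's barrier is 68.3 kcal/mol, at B3LYP-D3(BJ)/def2-SVP 67.9 kcal/mol: a move by -0.4 kcal/mol. In its class, 59 steps computed alike, the same change comes to +0.3 kcal/mol in the median and to between -0.6 kcal/mol and +0.7 kcal/mol in eight of ten: this step lies inside that span. A small median move, +0.3 kcal/mol: what counts on a next step of this class computed alike is the allowance, 0.9 kcal/mol around the barrier at B3LYP/def2-SVP with the median added: it held in eight of ten or more of these steps. On this step itself 68.3 kcal/mol with the median added gives 68.6 kcal/mol, 0.7 kcal/mol from the 67.9 kcal/mol at B3LYP-D3(BJ)/def2-SVP: within that allowance; taken as it is, the barrier at B3LYP/def2-SVP misses that at B3LYP-D3(BJ)/def2-SVP by 0.4 kcal/mol; this step is itself among the 59 steps counted.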